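Which groups sit at the reacting atoms? The step is drawn as `COc1cc[c:5](-[c:3]2[n:1][o:8][c:9](=O)[o:2]2)o1>>COc1cc[c:5]([N:1]=[C:3]=[O:2])o1.O=[C:9]=[O:8]`. As drawn, from left to right, this step is a loss of carbon dioxide from a dioxazolone to an isocyanate (the Lossen type).

What stands on the left? The single molecule `COc1cc[c:5](-[c:3]2[n:1][o:8][c:9](=O)[o:2]2)o1` is a furan ring joined through its ring carbon C5 to C3 of a five-membered dioxazolone ring. C5 stands next to the furan's ring oxygen, and the carbon on the other side of that oxygen carries a methoxy group. In the dioxazolone ring, C3 is bonded to N1 and O2, N1 is bonded to O8, and C9, which bears a carbonyl oxygen outside the ring, is bonded to O8 and O2. Neither N1 nor C3 bears a hydrogen.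

What stands on the right? There are two molecules. The first, `COc1cc[c:5]([N:1]=[C:3]=[O:2])o1`, is a methoxyfuran whose ring carbon C5 bears the isocyanate group made up of N1, C3 and O2. The second, `O=[C:9]=[O:8]`, is carbon dioxide, built from C9, O8 and the former carbonyl oxygen.

Which bonds are new and which are gone? C5-N1 forms. C5-C3 breaks, N1-O8 breaks and C9-O2 breaks. C3-O2 rises to a double bond, and O8-C9 rises to a double bond.

The two levels differ in how the energy is computed, not in the structures: the geometries are those of B3LYP-D3(BJ)/def2-SVP; by reaction energy is meant the difference between the separate, relaxed molecules of the two sides; the energies are electronic, in the gas phase. For this step the calculation gives a reaction energy of -40.7 kcal/mol at B3LYP-D3(BJ)/def2-SVP and of -38.4 kcal/mol at ωB97M-V/def2-TZVP: a shift of +2.3 kcal/mol. Among the 256 steps counted for this class, the median shift is +3.1 kcal/mol, with eight of ten between +2.8 kcal/mol and +3.5 kcal/mol; this step is among those counted and lies under that span. For a further step of this class, add 3.1 kcal/mol to its reaction energy at B3LYP-D3(BJ)/def2-SVP to estimate the one at ωB97M-V/def2-TZVP, allowing 0.4 kcal/mol, as far as that span reaches from the median; the margin tells how well the one level can stand in for the other in this class, not how accurate either is. For this step the rule yields -40.7 kcal/mol plus 3.1 kcal/mol, that is -37.6 kcal/mol, against -38.4 kcal/mol at ωB97M-V/def2-TZVP; the difference, 0.8 kcal/mol, is outside the margin.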